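`C[C:7](Cl)=[C:2]=O.BrC=[C:4]=[O:3]`

Bonds to make, for my own notes: C7-C4 and C2-O3, in `C[C:7](Cl)=[C:2]=O.BrC=[C:4]=[O:3]>>C[C@:7]1(Cl)[C:2](=O)[O:3]/[C:4]1=C\Br`. As drawn, from left to right, this step is a [2+2] cycloaddition of two ketenes to a 4-alkylidene beta-lactone (the diketene type). One molecule on the left is a ketene: C7 carries a methyl group and a chlorine and is double-bonded to C2, and C2 is double-bonded to its own oxygen. The other is a ketene too: C4 is double-bonded to O3 on one side and, on the other, to a carbon bearing a bromine and a hydrogen. On the right stands one molecule with a four-membered ring. C7-C4 forms and C2-O3 forms. C7-C2 drops to a single bond, and C4-O3 drops to a single bond. In the product, C2 is the ring carbonyl carbon, O3 is the ring oxygen, C7 is a stereocentre, and C4 has an exocyclic double bond to the bromine-bearing carbon. The two levels differ in how the energy is computed, not in the structures: the geometries are those of B3LYP-D3(BJ)/def2-SVP; electronic energies in the gas phase are used throughout; by reaction energy is meant the difference between the separate, relaxed molecules of the two sides. The reaction energy of this step is -35.9 kcal/mol at M06-2X/def2-TZVP, -37.8 kcal/mol at ωB97M-V/def2-TZVP; that is a shift of -1.9 kcal/mol. Within the class, over 134 counted steps, the same change of level shifts the reaction energy by -1.9 kcal/mol in the median, by -2.5 kcal/mol to -1.3 kcal/mol in eight of ten; among those counted, this step lies inside that span. On a further step of the class, the estimate of the reaction energy at ωB97M-V/def2-TZVP is the value at M06-2X/def2-TZVP less 1.9 kcal/mol, allowing 0.6 kcal/mol (how far that span reaches from its median); that margin is on the change of level alone. Worked on this step, -35.9 kcal/mol less 1.9 kcal/mol makes -37.8 kcal/mol: the value at ωB97M-V/def2-TZVP, to the tenth.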